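Question: in `C[N:7](C)[CH2:4][NH:1][CH:3](C)C>>C[N:7](C)[CH:3](C)C.[NH:1]=[CH2:4]`, which bonds change, what does the saddle point look like, and what does the step cost?

The bonds change within a ring of four atoms: N1, C3, N7 and C4. In the reactant `C[CH:3](C)[NH:1][CH2:4][N:7](C)C`, the methylene carbon C4 sits between the two nitrogens. N1 carries a hydrogen and the isopropyl carbon C3. N7 carries two methyl groups. The products are `C[CH:3](C)[N:7](C)C` and `[CH2:4]=[NH:1]`. Reading the two sides against each other, C3-N7 forms, C3-N1 breaks and C4-N7 breaks, while C4-N1 rises to a double bond. In effect the isopropyl group changes hands between the two nitrogens, and the methylene unit leaves with N1.

The energies are electronic energies at B3LYP-D3/TZVP in the gas phase, each side as the set optimised it, each molecule on its own: the energies and the saddle point come from the RGD1 data set, which assigned the saddle point to this reaction with a trained classifier and reports no path followed from it at a DFT level. Ours are the bond orders (Wiberg, IAO basis) and the IAO charges, at B3LYP-D3(BJ)/def2-SVP on the set's geometries.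

How far apart are the reacting atoms at the saddle point? The optimised structure has 2.15 Å for C3-N7 and 2.43 Å for C3-N1 and 1.52 Å for C4-N7 at the transition state. The isopropyl carbon sits between both nitrogens, and C3-N7 at the transition state, 2.15 Å, is shorter than C3-N1, 2.43 Å.

How far has each bond come? On the two bonds at C3: C3-N1 stands at 64% of its change in bond order at the transition state, and C3-N7 stands at 40% of its change in bond order. The bond that holds the methylene carbon to N7 is a separate matter: C4-N7 stands at 13% of its change in bond order. Comparing the two breaking bonds, at the transition state, C4-N7 is less advanced than C3-N1. The neighbouring bond appears as C4-N1 with a bond order of 1.18 at the transition state. As an overall measure, the three forming and breaking bonds have made 39% of their change in bond order on average, and this is an early transition state.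

How high is the climb? The calculation finds an 80.7 kcal/mol barrier above the reactant. The two sides differ by a reaction energy of 19.1 kcal/mol. For the back reaction this leaves a reverse barrier of 61.7 kcal/mol above the separate products.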